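The question is how high the barrier lies and what the transition state looks like in the step `[H]/[N:5]=[CH:9]/C.O[C:7]1([CH3:3])C[CH2:8]1>>C[CH:9]([NH2:5])[CH2:8]C[C:7](O)=[CH2:3]`.

On seeing the structures, the forecaster thought of a homo-ene reaction. It reasoned that the methyl group on C7 would donate H3 while the ring bond C7-C8 would stand in for the double bond of an ordinary ene partner. The forecaster judged that the hydroxyl group on C7 would stabilise the emerging enol fragment. It also expected the opening of the three-membered ring to push the step downhill. Against that, it argued that a sigma bond would be a far worse electron donor than a pi bond. It reasoned that breaking such a bond in concert with a hydrogen shift to an unactivated imine nitrogen would be costly. The barrier was therefore expected to lie above that of an ordinary ene reaction and below that of an unassisted opening of the ring. For the saddle point, the forecaster expected a long C8-C9 distance, on the mistaken premise that carbon-carbon bond formation in ene-type steps should trail the hydrogen motion, when it more often leads or keeps pace. It expected C3-H3 to be clearly stretched with the hydrogen well on its way. It expected the transition state near the middle of the path, since the step should release energy yet would have to break a sigma bond.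

Now to the molecules themselves. Partner A is `[CH3:3][C:7]1(O)C[CH2:8]1`, which bears C3, H3, C7 and C8, and partner B is `[H]/[N:5]=[CH:9]/C`, which bears N5 and C9. In partner A, C7 carries the hydroxyl group and the methyl carbon C3, and C7 and C8 belong to a three-membered ring. In partner B, C9 and N5 are joined by a double bond. Two bonds form: C8-C9 and H3-N5. Two break: C7-C8 and C3-H3. C7-C3 rises to a double bond and C9-N5 drops to a single bond. The product is the open chain `[CH2:3]=[C:7](O)C[CH2:8][CH:9](C)[NH2:5]`, in which the three-membered ring is gone. The atoms C3, H3, N5, C9, C8 and C7 make up a ring of six atoms at the transition state.

Start with the geometry of the saddle point. The optimised structure has C8-C9 measuring 2.22 Å at the transition state, against C8-C9 measuring 1.54 Å at the product end of the path. The blind forecast of 2.22 Å for C8-C9 at the transition state was exactly right, which counts as a hit. On the carbon side of the travelling hydrogen, the path goes from C3-H3 measuring 1.10 Å at the reactant end of the path to C3-H3 measuring 1.27 Å at the transition state. The forecast of 1.33 Å for C3-H3 was 0.06 Å too long, which counts as a hit. The nitrogen side has H3-N5 measuring 1.43 Å, with H3-N5 measuring 1.02 Å at the product end of the path. In the ring, the calculation has C7-C8 measuring 1.50 Å at the reactant end of the path and C7-C8 measuring 2.15 Å at the transition state.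

How far have these bonds come? Charges are IAO charges and bond orders are Wiberg bond orders in the IAO basis, at B3LYP-D3(BJ)/def2-SVP. C8-C9 has made 44% of its change in bond order at the transition state, and H3-N5 has made 37% of its change in bond order. C7-C8 has made 66% of its change in bond order, and C3-H3 has made 41% of its change in bond order. By this measure, the guess that C8-C9 formation would trail the hydrogen motion did not hold. C7-C8 is further along than C8-C9 at the transition state, and C7-C8 is further along than C3-H3 at the transition state. The two bonds that change in order complete the set, with a C7-C3 bond order of 1.26 at the transition state and a C9-N5 bond order of 1.48. On average the four forming and breaking bonds stand at 47% of their change in bond order. The four bonds have a synchronicity of 0.87 at the transition state. The path runs in one stage, and the blind forecast that the transition state would be central holds: the saddle point is central.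

What passes between the two molecules on the way up? Between the partners, partner A has given up 0.15 e of charge at the transition state, and partner B has taken up 0.15 e of charge at the transition state. The frontier orbitals of the pair come next. The gap from the HOMO of partner B to the LUMO of partner A at B3LYP-D3(BJ)/def2-SVP, 8.3 eV, is larger than the gap from the HOMO of partner A to the LUMO of partner B at B3LYP-D3(BJ)/def2-SVP, 6.5 eV.

What does the step cost in energy? Barriers are counted from the separated molecules; unless something else is named they are given in electronic energy, in the gas phase, at ωB97M-V/def2-TZVP//B3LYP-D3(BJ)/def2-SVP. The cost can be split by partner. The electronic distortion energy of partner B at B3LYP-D3(BJ)/def2-SVP in the gas phase, 11.8 kcal/mol, is smaller than that of partner A, 59.9 kcal/mol. The 59.9 kcal/mol of electronic energy to distort partner A, the 11.8 kcal/mol of electronic energy to distort partner B and the electronic interaction energy of -22.2 kcal/mol between them add up to the barrier of 49.5 kcal/mol in electronic energy above the separated molecules at B3LYP-D3(BJ)/def2-SVP in the gas phase. Last comes the height of the saddle point across the methods. With the saddle point and the minima on both sides kept as optimised at B3LYP-D3(BJ)/def2-SVP, the barrier in electronic energy above the separated molecules in the gas phase comes to 49.5 kcal/mol at B3LYP-D3(BJ)/def2-SVP, 60.7 kcal/mol at M06-2X/def2-TZVP and 60.3 kcal/mol at ωB97M-V/def2-TZVP. The blind forecast of 37.0 kcal/mol for the barrier in electronic energy above the separated molecules at ωB97M-V/def2-TZVP//B3LYP-D3(BJ)/def2-SVP in the gas phase was 23.3 kcal/mol too low.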